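Question: how high is the barrier of the step `FC(F)[CH2:8][OH:5].c1ccc(/[CH:9]=[N:7]/c2ncco2)cc1>>FC(F)[CH:8]=[O:5].c1ccc([CH2:9][NH:7]c2ncco2)cc1`, and what does that word stand for?

C8 carries the hydroxyl oxygen O5, which holds H5, as well as H8 and a difluoromethyl group. C9 carries a phenyl ring and stands in a double bond to N7, and N7 bears an oxazole ring at the carbon between that ring's nitrogen and oxygen. H8 has to leave C8 for C9, and H5 has to leave O5 for N7: H8-C9 and H5-N7 form, while H8-C8 and O5-H5 break. In the same step, C8-O5 rises to a double bond and C9-N7 drops to a single bond.

The step drawn here, read from left to right, is an uncatalysed transfer of two hydrogens from an alcohol to an imine.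

What is open? How high does the saddle point between these two ends lie, how far does that figure move from one kind of energy to the next, and how far from one level to the next?

Throughout, the level is ωB97M-V/def2-TZVP//B3LYP-D3(BJ)/def2-SVP in the gas phase, the energies are given in electronic energy and a barrier is counted from the separated molecules, unless something else is named. The calculation finds a barrier of 31.2 kcal/mol above the separated molecules, in electronic energy at ωB97M-V/def2-TZVP//B3LYP-D3(BJ)/def2-SVP in the gas phase.

Now the kinds of energy, one at a time. Zero-point energy comes in first, and the step then has a barrier of 28.3 kcal/mol above the separated molecules, in electronic energy with zero-point energy at ωB97M-V/def2-TZVP//B3LYP-D3(BJ)/def2-SVP in the gas phase. For comparison, going from electronic energy to electronic energy with zero-point energy at B3LYP-D3(BJ)/def2-SVP in the gas phase lowers the barrier, counted from the separated molecules, by 2.9 kcal/mol.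

The enthalpy of activation is the enthalpy of the saddle point minus that of the starting molecules, with vibrational, thermal and pressure-volume terms included beside the electronic energy. In these terms the step has a barrier of 27.9 kcal/mol above the separated molecules, in enthalpy at ωB97M-V/def2-TZVP//B3LYP-D3(BJ)/def2-SVP in the gas phase. Beside it, going from electronic energy to enthalpy at B3LYP-D3(BJ)/def2-SVP in the gas phase lowers the barrier, counted from the separated molecules, by 3.3 kcal/mol.

Free energy comes next, and its first form gives a barrier of 41.1 kcal/mol above the separated molecules, in free energy (harmonic, 1 atm) at ωB97M-V/def2-TZVP//B3LYP-D3(BJ)/def2-SVP in the gas phase. Again for comparison, going from electronic energy to free energy (harmonic, 1 atm) at B3LYP-D3(BJ)/def2-SVP in the gas phase raises the barrier, counted from the separated molecules, by 9.9 kcal/mol. The treatment of the low modes is the following choice, and it gives a barrier of 42.3 kcal/mol above the separated molecules, in free energy (low modes after Grimme, 1 atm) at ωB97M-V/def2-TZVP//B3LYP-D3(BJ)/def2-SVP in the gas phase. The standard state is the remaining choice. With harmonic modes the step has a barrier of 39.2 kcal/mol above the separated molecules, in free energy (harmonic, 1 M) at ωB97M-V/def2-TZVP//B3LYP-D3(BJ)/def2-SVP in the gas phase. With the low modes treated as before, it has a barrier of 40.4 kcal/mol above the separated molecules, in free energy (low modes after Grimme, 1 M) at ωB97M-V/def2-TZVP//B3LYP-D3(BJ)/def2-SVP in the gas phase.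

Now the same geometries at other levels. The barrier in electronic energy above the separated molecules in the gas phase, always with the saddle point and the minima on both sides as optimised at B3LYP-D3(BJ)/def2-SVP, comes to 22.4 kcal/mol at B3LYP-D3(BJ)/def2-SVP, 24.9 kcal/mol at B3LYP-D3(BJ)/6-31G(d), 30.3 kcal/mol at M06-2X/6-31G(d), 25.5 kcal/mol at PBE0-D3(BJ)/def2-TZVP and 31.2 kcal/mol at ωB97M-V/def2-TZVP. Taken singly, with B3LYP-D3(BJ)/def2-SVP as the reference, B3LYP-D3(BJ)/6-31G(d)//B3LYP-D3(BJ)/def2-SVP gives a barrier, counted from the separated molecules, that is 2.5 kcal/mol higher, in electronic energy in the gas phase. Then, with B3LYP-D3(BJ)/def2-SVP as the reference, M06-2X/6-31G(d)//B3LYP-D3(BJ)/def2-SVP gives a barrier, counted from the separated molecules, that is 7.9 kcal/mol higher, in electronic energy in the gas phase. Finally, with B3LYP-D3(BJ)/def2-SVP as the reference, PBE0-D3(BJ)/def2-TZVP//B3LYP-D3(BJ)/def2-SVP gives a barrier, counted from the separated molecules, that is 3.1 kcal/mol higher, in electronic energy in the gas phase.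

Where does the step lead? The path shows a reaction energy of 7.5 kcal/mol between the minima at the two ends of the path, in electronic energy at B3LYP-D3(BJ)/def2-SVP in the gas phase. The step has a reaction energy of 3.1 kcal/mol between the minima at the two ends of the path, in electronic energy at ωB97M-V/def2-TZVP//B3LYP-D3(BJ)/def2-SVP in the gas phase.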